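Start with the ring partner, `CO[C:5]1=[CH:2]CCC1=O`. Its ring has five atoms and carries a ketone. The double bond runs between C5 and C2. C5 carries the methoxy group and stands next to the ketone carbon, while C2 carries one hydrogen and is joined to a ring methylene. The other partner, `FC(F)[C:9]#[N+:6][S-:3]`, is a chain of three atoms. C9 carries the difluoromethyl group, N6 is drawn with a positive charge, and S3 is drawn with a negative charge and no substituent. The two ends of that chain, C9 and S3, have to bond to the two carbons of the ring double bond. Each product is drawn with a second five-membered ring fused onto the first.

The chain can land in two orientations. On path 1, C9-C5 forms and S3-C2 forms: `FC(F)[C:9]#[N+:6][S-:3].CO[C:5]1=[CH:2]CCC1=O>>CO[C@:5]12C(=O)CC[C@H:2]1[S:3][N:6]=[C:9]2C(F)F`. On path 2, C9-C2 forms and S3-C5 forms: `FC(F)[C:9]#[N+:6][S-:3].CO[C:5]1=[CH:2]CCC1=O>>CO[C@@:5]12C(=O)CC[C@@H:2]1[C:9](C(F)F)=[N:6][S:3]2`. On both paths C2-C5 drops to a single bond, and N6-C9 drops from a triple to a double bond. The fork therefore comes down to which end of the chain goes to the carbon that holds the methoxy group.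

The forecaster reasoned that the ketone would draw electron density from C2 and make it the natural target for S3. The forecaster reasoned that the methoxy group on C5 would push density out to C2. That push should pair C5 with the nucleophilic sulfur end and C2 with the electrophilic carbon C9, and that pairing would be path 2. The forecaster judged that a new bond from C9 to C5 would press the difluoromethyl group against the methoxy and carbonyl groups. The forecaster thought that the difluoromethyl group would act on both ends alike. The forecaster expected that path 2 would have the lower barrier, and it guessed how wide the gap would be.

Barriers are counted from the separated molecules; unless something else is named they are given in electronic energy, in the gas phase, at ωB97M-V/def2-TZVP//B3LYP-D3(BJ)/def2-SVP. Now the two barriers. The blind forecast that path 2 would have the lower barrier holds: the barrier in electronic energy above the separated molecules at ωB97M-V/def2-TZVP//B3LYP-D3(BJ)/def2-SVP in the gas phase on path 1, 8.1 kcal/mol, is higher than that on path 2, 3.3 kcal/mol. The blind forecast of 3.0 kcal/mol for the gap by which path 2 would lie below the other, both barriers taken in electronic energy above the separated molecules at ωB97M-V/def2-TZVP//B3LYP-D3(BJ)/def2-SVP in the gas phase, came out 1.8 kcal/mol too small, which counts as a hit.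

Side by side, the barrier in electronic energy above the separated molecules at ωB97M-V/def2-TZVP//B3LYP-D3(BJ)/def2-SVP in the gas phase of path 2 lies 4.8 kcal/mol below that of path 1. Path 2 is favoured over path 1, of the paths computed.

What do the two saddle points look like? The bonds to watch at each are the two that form. By bond order is meant the Wiberg bond order in the IAO basis, at B3LYP-D3(BJ)/def2-SVP. Take path 1. Its saddle point has C9-C5 at 2.33 Å and S3-C2 at 2.51 Å at the transition state of path 1. C9-C5 stands at 26% of its change in bond order, and S3-C2 stands at 38% of its change in bond order.

Now the other orientation. The saddle point of path 2 has C9-C2 at 2.27 Å and S3-C5 at 3.26 Å at the transition state of path 2. C9-C2 stands at 23% of its change in bond order, and S3-C5 stands at 9% of its change in bond order. Where do these structures stand along the way from the separated molecules to the products? The transition state is early in both paths.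

What of the two products? Each keeps the methoxy group on C5 and the ketone in the ring. On path 1, C5 ends up bonded to C9, and on path 2 it ends up bonded to S3. The reaction energy in electronic energy between the separate, relaxed molecules of the two sides at ωB97M-V/def2-TZVP//B3LYP-D3(BJ)/def2-SVP in the gas phase on path 2, -55.2 kcal/mol, is lower than that on path 1, -48.9 kcal/mol.

One more pair of barriers is worth a look. The barrier in electronic energy above the separated molecules at B3LYP-D3(BJ)/def2-SVP in the gas phase on path 1, 2.1 kcal/mol, is higher than that on path 2, -5.2 kcal/mol.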